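`O=C(c1ccc([C:4]#[N+:9][S-:3])cc1)C(F)(F)F.CO[CH:5]=[CH2:7]`

C4-C5 and S3-C7 are the two bonds that have to be made, and neither of them exists in the starting materials of `O=C(c1ccc([C:4]#[N+:9][S-:3])cc1)C(F)(F)F.CO[CH:5]=[CH2:7]>>CO[C@H:5]1[C:4](c2ccc(C(=O)C(F)(F)F)cc2)=[N:9][S:3][CH2:7]1`. On the way, C5-C7 drops to a single bond, and C4-N9, drawn as a triple bond on the left, ends as the double bond of the product. In the drawing, C5 carries the methoxy group and C7 is the methylene end of the alkene. C4 carries the benzene ring, with the trifluoroacetyl group at the para position. On the left, N9 has the formal positive charge and S3 the formal negative one, and in the product both charges are gone. The new ring has five atoms: C4, N9, S3, C7 and C5. As drawn, from left to right, this step is a 1,3-dipolar cycloaddition of a nitrile sulfide to an alkene.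

The saddle point and the minima on both sides were optimised at B3LYP-D3(BJ)/def2-SVP, and every other level here is a single point on those geometries. Anyone planning a reaction wants two things from this. What does the barrier come to, and how far does that number differ from level to level? The level is B3LYP-D3(BJ)/def2-SVP in the gas phase and the energies are given in electronic energy, unless something else is named; a barrier is counted from the separated molecules. The calculation gives a barrier in electronic energy above the separated molecules at B3LYP-D3(BJ)/def2-SVP in the gas phase that comes to 7.2 kcal/mol. For the whole step, the energy change comes out as a reaction energy in electronic energy between the separate, relaxed molecules of the two sides at B3LYP-D3(BJ)/def2-SVP in the gas phase that comes to -41.1 kcal/mol.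

Now the other levels, one at a time. The first single point brings a barrier in electronic energy above the separated molecules at B3LYP/6-31G(d)//B3LYP-D3(BJ)/def2-SVP in the gas phase that comes to 16.0 kcal/mol. The whole step stands at a reaction energy in electronic energy between the separate, relaxed molecules of the two sides at B3LYP/6-31G(d)//B3LYP-D3(BJ)/def2-SVP in the gas phase that comes to -33.5 kcal/mol. Going from B3LYP-D3(BJ)/def2-SVP to B3LYP/6-31G(d)//B3LYP-D3(BJ)/def2-SVP, in electronic energy in the gas phase, raises the barrier, counted from the separated molecules, by 8.8 kcal/mol.

Then comes a pair of levels that shares its functional and has two basis sets. The first of the pair yields a barrier in electronic energy above the separated molecules at PBE0-D3(BJ)/def2-SVP//B3LYP-D3(BJ)/def2-SVP in the gas phase that comes to 6.4 kcal/mol, along with a reaction energy in electronic energy between the separate, relaxed molecules of the two sides at PBE0-D3(BJ)/def2-SVP//B3LYP-D3(BJ)/def2-SVP in the gas phase that comes to -49.9 kcal/mol. Going from B3LYP-D3(BJ)/def2-SVP to PBE0-D3(BJ)/def2-SVP//B3LYP-D3(BJ)/def2-SVP, in electronic energy in the gas phase, moves the barrier, counted from the separated molecules, by 0.8 kcal/mol, which counts as about the same. The second of the pair yields a barrier in electronic energy above the separated molecules at PBE0-D3(BJ)/def2-TZVP//B3LYP-D3(BJ)/def2-SVP in the gas phase that comes to 9.1 kcal/mol, along with a reaction energy in electronic energy between the separate, relaxed molecules of the two sides at PBE0-D3(BJ)/def2-TZVP//B3LYP-D3(BJ)/def2-SVP in the gas phase that comes to -48.2 kcal/mol. Going from B3LYP-D3(BJ)/def2-SVP to PBE0-D3(BJ)/def2-TZVP//B3LYP-D3(BJ)/def2-SVP, in electronic energy in the gas phase, raises the barrier, counted from the separated molecules, by 1.8 kcal/mol.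

Two levels remain, and both use the basis set of the level just covered. The first of them puts the step at a barrier in electronic energy above the separated molecules at ωB97X-D/def2-TZVP//B3LYP-D3(BJ)/def2-SVP in the gas phase that comes to 14.2 kcal/mol, with a reaction energy in electronic energy between the separate, relaxed molecules of the two sides at ωB97X-D/def2-TZVP//B3LYP-D3(BJ)/def2-SVP in the gas phase that comes to -45.6 kcal/mol. Going from B3LYP-D3(BJ)/def2-SVP to ωB97X-D/def2-TZVP//B3LYP-D3(BJ)/def2-SVP, in electronic energy in the gas phase, raises the barrier, counted from the separated molecules, by 6.9 kcal/mol. The second of them puts it at a barrier in electronic energy above the separated molecules at ωB97M-V/def2-TZVP//B3LYP-D3(BJ)/def2-SVP in the gas phase that comes to 12.1 kcal/mol, with a reaction energy in electronic energy between the separate, relaxed molecules of the two sides at ωB97M-V/def2-TZVP//B3LYP-D3(BJ)/def2-SVP in the gas phase that comes to -49.6 kcal/mol. Going from B3LYP-D3(BJ)/def2-SVP to ωB97M-V/def2-TZVP//B3LYP-D3(BJ)/def2-SVP, in electronic energy in the gas phase, raises the barrier, counted from the separated molecules, by 4.8 kcal/mol.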